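Let us read the drawing on the board group by group: `C[C:1]([CH3:3])=[CH:9][C-:2](C)[N+:4]#[C:7]c1cccc(Cl)c1>>C[C:1](=[CH2:3])/[CH:9]=[C:2](C)\[N:4]=[CH:7]\c1cccc(Cl)c1`. On the left, C1 carries a plain methyl group and a second methyl carbon, C3, which holds H3, and a double bond joins C1 to C9. C9 bears one hydrogen and links to C2. C2 carries a methyl group and the formal negative charge, and its other neighbour is N4, with the formal positive charge. N4 is triply bonded to C7, and C7 holds a chlorine-bearing phenyl ring and, as drawn, no hydrogen.

On the right, the former H3 stands on C7, and C3 has become a methylene end. H3-C3 breaks and H3-C7 forms. Between those two carbons the drawing also rearranges: C3-C1 rises to a double bond, C1-C9 drops to a single bond, C9-C2 rises to a double bond, and N4-C7 drops from a triple to a double bond, while C2-N4 is drawn single on both sides. The step drawn here, read from left to right, is a [1,6] shift of hydrogen from a methyl group, cis to the dipole on the far carbon of the vinyl group, to the nitrile carbon of a C-vinyl nitrile ylide, giving a 2-azatriene.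

What is open? How long are the two bonds to H3 at the transition state, where does that point lie, and what does the passage cost?

We take the lengths. The hydrogen begins with H3-C3 measuring 1.11 Å at the reactant end of the path and finishes with H3-C7 measuring 1.10 Å at the product end of the path. Between those ends, the optimised saddle point has 1.43 Å for H3-C7 and 1.30 Å for H3-C3 at the transition state.

For progress along each bond we turn to bond orders, and by bond order is meant the Wiberg bond order in the IAO basis, by charge the IAO charge, at B3LYP-D3(BJ)/def2-SVP. The saddle point holds a bond order of 0.39 for H3-C7 at the transition state and a bond order of 0.54 for H3-C3. Which of the two has come further? H3-C7 has covered 42% of the way to its product bond order, and H3-C3 has covered 43% of the way to its product bond order. At the transition state, H3-C3 and H3-C7 are about equally far along. Where does this point stand on the path? In the calculation, the saddle point is central, and the path has a single stage.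

What of the backbone from C3 through to N4? Here we read a bond order of 1.23 for C3-C1 at the transition state and a bond order of 1.54 for C1-C9. Beside them stand a bond order of 1.26 for C9-C2 and a bond order of 1.43 for C2-N4.

How is the motion of H3 shared between its two bonds? The saddle point has a single imaginary frequency of 1110i cm-1. In that mode, H3-C7 makes up 53% of the stretching of the two forming and breaking bonds in the imaginary mode, and H3-C3 makes up 47% of the stretching of the two forming and breaking bonds in the imaginary mode.

Does the hydrogen carry charge across, given the formal charges on C2 and N4? Setting the two structures side by side, we find H3 with a charge of 0.14 e at the reactant end of the path and H3 with a charge of 0.13 e at the transition state. On the receiving carbon we find C7 with a charge of -0.09 e at the reactant end of the path and C7 with a charge of 0.00 e at the transition state.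

Now to the energies: what follows is electronic energy at ωB97M-V/def2-TZVP on geometries from B3LYP-D3(BJ)/def2-SVP in the gas phase, with each barrier counted from the minimum at the reactant end of the path, wherever nothing else is named. How high is the passage? The calculation gives a 13.8 kcal/mol barrier above the minimum at the reactant end of the path, in electronic energy at ωB97M-V/def2-TZVP//B3LYP-D3(BJ)/def2-SVP in the gas phase. And where does the step end? The path closes at `C=C(C)/C=C(C)\N=C\c1cccc(Cl)c1`, with a reaction energy that comes to -24.7 kcal/mol between the minima at the two ends of the path, in electronic energy at ωB97M-V/def2-TZVP//B3LYP-D3(BJ)/def2-SVP in the gas phase.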